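Look at the five-membered ring of `C[C:9]1(C)[C:7](C2CC2)=[CH:6][CH2:3][S:4]1(=O)=O`. Sulfur S4 carries two oxygens and has two carbon neighbours in the ring. One of them, C9, bears two methyl groups. The other, C3, is a plain methylene carbon. Next to C9 stands C7, which bears a cyclopropyl group and is double-bonded to C6, a ring carbon with one hydrogen. What becomes of this ring? Here is the step as drawn: `C[C:9]1(C)[C:7](C2CC2)=[CH:6][CH2:3][S:4]1(=O)=O>>C[C:9](C)=[C:7](C1CC1)[CH:6]=[CH2:3].O=[S:4]=O`. The step drawn here, read from left to right, is a cheletropic loss of sulfur dioxide from a 3-sulfolene to a diene.

Now read the two sides against each other, as you can with nothing but the drawing. C9-S4 and C3-S4 both break, and S4 leaves with its two oxygens. On the carbon side, C7-C6 drops to a single bond, while C9-C7 and C6-C3 each rise to a double bond. The cyclopropyl group stays on C7, and the methyl groups stay on C9.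

What can the calculation add? The saddle point and the minima on both sides were optimised at B3LYP-D3(BJ)/def2-SVP, and every other level you meet here is a single point on those geometries. How high is the barrier of this step? If you keep those structures and change the level, how far does the number differ, and in which direction? The level is B3LYP-D3(BJ)/def2-SVP in the gas phase, the energies are given in electronic energy and a barrier is counted from the reactant at its lowest located minimum, unless something else is named.

Take the shifts first. Begin with a change of basis set alone: from B3LYP-D3(BJ)/def2-SVP to B3LYP-D3(BJ)/6-31G(d)//B3LYP-D3(BJ)/def2-SVP the barrier, counted from the reactant at its lowest located minimum, rises by 2.9 kcal/mol; both barriers are in electronic energy in the gas phase. Now change the functional and the basis set at once: from B3LYP-D3(BJ)/def2-SVP to PBE0-D3(BJ)/def2-TZVP//B3LYP-D3(BJ)/def2-SVP the barrier, counted from the reactant at its lowest located minimum, rises by 13.2 kcal/mol; both barriers are in electronic energy in the gas phase. Next comes another name and the same basis set as in that last case: from B3LYP-D3(BJ)/def2-SVP to ωB97M-V/def2-TZVP//B3LYP-D3(BJ)/def2-SVP the barrier, counted from the reactant at its lowest located minimum, rises by 15.3 kcal/mol; both barriers are in electronic energy in the gas phase. The final level returns to the basis set of the geometry's own level: from B3LYP-D3(BJ)/def2-SVP to ωB97X-D/def2-SVP//B3LYP-D3(BJ)/def2-SVP the barrier, counted from the reactant at its lowest located minimum, rises by 9.8 kcal/mol; both barriers are in electronic energy in the gas phase.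

And the barriers themselves? Your starting point is a 21.8 kcal/mol barrier in electronic energy above the reactant at its lowest located minimum at B3LYP-D3(BJ)/def2-SVP in the gas phase. In the same order, the single points on those structures then give a 24.7 kcal/mol barrier in electronic energy above the reactant at its lowest located minimum at B3LYP-D3(BJ)/6-31G(d)//B3LYP-D3(BJ)/def2-SVP in the gas phase. Next stands a 35.0 kcal/mol barrier in electronic energy above the reactant at its lowest located minimum at PBE0-D3(BJ)/def2-TZVP//B3LYP-D3(BJ)/def2-SVP in the gas phase. After that you have a 37.1 kcal/mol barrier in electronic energy above the reactant at its lowest located minimum at ωB97M-V/def2-TZVP//B3LYP-D3(BJ)/def2-SVP in the gas phase. The series closes with a 31.6 kcal/mol barrier in electronic energy above the reactant at its lowest located minimum at ωB97X-D/def2-SVP//B3LYP-D3(BJ)/def2-SVP in the gas phase.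

What about the far end of the path, where the diene and sulfur dioxide stand apart? Here the calculation starts with a 15.1 kcal/mol reaction energy in electronic energy between the separate, relaxed molecules of the two sides at B3LYP-D3(BJ)/def2-SVP in the gas phase. The next entry is a 17.5 kcal/mol reaction energy in electronic energy between the separate, relaxed molecules of the two sides at B3LYP-D3(BJ)/6-31G(d)//B3LYP-D3(BJ)/def2-SVP in the gas phase. Then you read a 28.7 kcal/mol reaction energy in electronic energy between the separate, relaxed molecules of the two sides at PBE0-D3(BJ)/def2-TZVP//B3LYP-D3(BJ)/def2-SVP in the gas phase. After it comes a 22.5 kcal/mol reaction energy in electronic energy between the separate, relaxed molecules of the two sides at ωB97M-V/def2-TZVP//B3LYP-D3(BJ)/def2-SVP in the gas phase. The series ends with a 19.1 kcal/mol reaction energy in electronic energy between the separate, relaxed molecules of the two sides at ωB97X-D/def2-SVP//B3LYP-D3(BJ)/def2-SVP in the gas phase.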